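Note to self on the nitrile sulfide step. Reactant end of the path, every bond still as drawn: on one side `Fc1ccccc1[C:9]#[N+:6][S-:3]`, on the other `O=C[CH:8]=[CH2:5]`. In the nitrile sulfide, C9 carries a benzene ring with a fluorine on the neighbouring ring carbon. C9 is triple-bonded to N6, N6 bears the formal plus charge, and S3, at the end of the chain, bears the formal minus charge. In the alkene, C8 carries the aldehyde group, C5 is the methylene end, and C8-C5 is the double bond.

The other end of the path is `O=C[C@@H:8]1[C:9](c2ccccc2F)=[N:6][S:3][CH2:5]1`. The drawing holds a five-membered ring of three carbons, one nitrogen and one sulfur. Walking round it: C8, C9, N6, S3, C5, then back to C8. Reading across the two sides, C9-C8 is a new bond and S3-C5 is a new bond. C8-C5 drops to a single bond. C9-N6 is drawn triple on the left and double on the right. Neither N6 nor S3 carries a formal charge on the right. The aldehyde group and the fluorinated ring carry no labels and stand on neither side of the list of changing bonds.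

As drawn, from left to right, this step is a 1,3-dipolar cycloaddition of a nitrile sulfide to an alkene.

What is open: how high is the top of the climb? Where along the stretch of changing bonds does it lie? How far have the two new bonds come there? And do they change together or one after the other?

For the energies, barriers are counted from the complex of the two partners; unless something else is named they are given in electronic energy, in the gas phase, at B3LYP-D3(BJ)/def2-SVP. For the bonds, by bond order is meant the Wiberg bond order in the IAO basis, by charge the IAO charge.

The place to look on the way up is the pair C9 and C8, and the pair S3 and C5. In the calculation, 25% into the stretch of the path in which the bonds change, the electronic energy at B3LYP-D3(BJ)/def2-SVP in the gas phase stands at 6.9 kcal/mol above the complex of the two partners; C9-C8 is 2.58 Å long (bond order 0.10), S3-C5 is 2.68 Å long (0.20).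

Next thing to find is the top of the climb. The transition state comes at 46% of the stretch of the path in which the bonds change. As for the overall profile, the path runs in one stage. The climb comes out as a barrier of 9.5 kcal/mol in electronic energy above the complex of the two partners at B3LYP-D3(BJ)/def2-SVP in the gas phase, next to a barrier of 10.8 kcal/mol in electronic energy above the complex of the two partners at ωB97M-V/def2-TZVP//B3LYP-D3(BJ)/def2-SVP in the gas phase.

How far have the bond changes come at that saddle point? Judged by how far the bond changes have come, the transition state is early.

Then a look at the same two pairs of atoms on the other side of the top. On that side, 50% into the stretch of the path in which the bonds change, the electronic energy at B3LYP-D3(BJ)/def2-SVP in the gas phase stands at 9.3 kcal/mol above the complex of the two partners; C9-C8 is 2.28 Å long (bond order 0.30), S3-C5 is 2.46 Å long (0.42).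

The point at 50% of that stretch is not the path's end: its energy stands 37.3 kcal/mol above the minimum at the product end of the path. The calculation gives the step a -28.0 kcal/mol reaction energy in electronic energy between the minima at the two ends of the path at B3LYP-D3(BJ)/def2-SVP in the gas phase.

Do the two new bonds change together or one after the other? C9-C8 reaches half of its change at 62% of the stretch of the path in which the bonds change, and S3-C5 reaches half of its change at 55% of that stretch. On the same geometries the more reliable ωB97M-V/def2-TZVP gives this step a reaction energy of -39.2 kcal/mol.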